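Notes to self on this step: `Br[c:1]1o[cH:2][cH:7][cH:9]1.CS(=O)(=O)[C:3]#[C:6]c1ccccc1>>CS(=O)(=O)[C:3]1=[C:6](c2ccccc2)[C@@:1]2(Br)O[C@@H:2]1[CH:7]=[CH:9]2`.

Seeing these two structures, the forecaster thought that the oxygen ring would serve as the four-atom component and the alkyne as the two-atom component.

Reading the drawing for myself: the five-membered ring has its oxygen between C1 and C2, bromine stands on C1, and C2 carries a hydrogen. On the alkyne, the methylsulfonyl group stands on C3 and the phenyl group on C6. Two bonds form, C1-C6 and C2-C3, and the ring oxygen ends up bridging C1 and C2. C9-C7 rises to a double bond, C1-C9 and C7-C2 drop to single bonds, and C6-C3 goes from triple to double.

As drawn, from left to right, this step is a Diels-Alder reaction with an alkyne as the dienophile.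

A second start with the sulfonyl group turned by a quarter turn about its bond to the alkyne carbon fell back into the same saddle point (b3lyp-d3bj with def2-svp), so no second one was found, and only this one turn was tried.

Partner A is `Br[c:1]1[cH:9][cH:7][cH:2]o1`, which bears C1, C2, C7 and C9, and partner B is `CS(=O)(=O)[C:3]#[C:6]c1ccccc1`, which bears C3 and C6.

Back to the forecast. The forecaster mistakenly reasoned that the sulfonyl group would make C3 the electrophilic end of the alkyne, whereas that group makes the far carbon, C6, the electrophilic end. It thought that the unsubstituted C2 would be the more accessible ring terminus and would pair with C3. The forecaster expected C2-C3 to be the shorter of the two forming bonds at the transition state, with C1-C6 still long because bonding there would involve the bromine-bearing carbon and what it mistook for the less electrophilic alkyne carbon.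

For the barrier, the forecaster reasoned that the main cost would be disrupting the stabilized ring. It thought that the pull of the sulfonyl group would offset part of that cost. The forecaster assumed that an alkyne would react somewhat less readily than a comparably activated alkene, and that the bromine would add mild resistance. For the look of the transition state, the forecaster expected a step that was exothermic but not hugely so, and it concluded that the transition state would be central.

On to the calculation, geometry to begin with. The optimised saddle point has C2-C3 at 1.85 Å at the transition state. The forecast of 2.15 Å for C2-C3 was 0.30 Å too long. The other forming bond comes out as C1-C6 at 2.56 Å. The forecast of 2.45 Å for C1-C6 was 0.11 Å too short, which counts as a hit. The new bonds finish as C1-C6 at 1.58 Å at the product end of the path and C2-C3 at 1.55 Å.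

Now the energies. Unless something else is named, barriers are counted from the separated molecules and given in electronic energy, in the gas phase, at ωB97M-V/def2-TZVP//B3LYP-D3(BJ)/def2-SVP. What does it cost to bend the two molecules into their saddle-point shapes? The electronic distortion energy of partner B at B3LYP-D3(BJ)/def2-SVP in the gas phase, 10.0 kcal/mol, is smaller than that of partner A, 18.6 kcal/mol. Against those costs stands an electronic interaction energy of -21.1 kcal/mol between the two distorted partners at the transition state at B3LYP-D3(BJ)/def2-SVP in the gas phase. The 18.6 kcal/mol of electronic energy to distort partner A, the 10.0 kcal/mol of electronic energy to distort partner B and the electronic interaction energy of -21.1 kcal/mol between them add up to the barrier of 7.5 kcal/mol in electronic energy above the separated molecules at B3LYP-D3(BJ)/def2-SVP in the gas phase.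

For the barrier itself, the calculation gives a 16.3 kcal/mol barrier at ωB97M-V/def2-TZVP//B3LYP-D3(BJ)/def2-SVP in the gas phase, in electronic energy, above the separated molecules. The blind forecast of 20.0 kcal/mol for the barrier in electronic energy above the separated molecules at ωB97M-V/def2-TZVP//B3LYP-D3(BJ)/def2-SVP in the gas phase was 3.7 kcal/mol too high. Across the whole step comes a reaction energy of -23.4 kcal/mol at ωB97M-V/def2-TZVP//B3LYP-D3(BJ)/def2-SVP in the gas phase, in electronic energy, between the separate, relaxed molecules of the two sides.

That leaves the look of the saddle point. Charges are IAO charges and bond orders are Wiberg bond orders in the IAO basis, at B3LYP-D3(BJ)/def2-SVP. The two forming bonds stand at a C2-C3 bond order of 0.55 at the transition state and a C1-C6 bond order of 0.21. The old framework carries a C6-C3 bond order of 2.25, a C9-C7 bond order of 1.51 and a C1-C9 bond order of 1.35. On the sequence of events, the path runs in one stage. Along the path C2-C3 changes before C1-C6. The same saddle point has a synchronicity of 0.56 at the transition state.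

How far have the bonds come? C2-C3 has covered 57% of the way to its product bond order at the transition state, and C1-C6 has covered 22% of the way to its product bond order. On average the two forming bonds stand at 40% of their change in bond order. The blind forecast that the transition state would be central does not hold: the transition state is early.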